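Which bonds change in the step `C[C:4]#[CH:7].N#CC[S:2][OH:8]>>C[C:4](=[CH2:7])[S@:2](CC#N)=[O:8]`, and what barrier does it have? C4 of the alkyne `[CH:7]#[C:4]C` bears the methyl group and C7 is the terminal carbon with its own hydrogen; S2 of the sulfenic acid `N#CC[S:2][OH:8]` bears the cyanomethyl group and the hydroxyl oxygen O8, which holds H8. As drawn, from left to right, this step is a syn addition of a sulfenic acid to an alkyne over five centres, giving the vinyl sulfoxide. H8 changes partner: O8-H8 breaks and C7-H8 forms. C4-S2 forms, joining the sulfur to the internal alkyne carbon, and C7-C4 drops to a double bond. The product `[CH2:7]=[C:4](C)[S@@:2](=[O:8])CC#N` has C7 as a methylene end bearing the former H8 and its original hydrogen, C4 bearing S2, and S2 as a stereocentre with O8 now doubly bonded to it. Barriers from the separated molecules, in electronic energy, in the gas phase, on geometries optimised at B3LYP-D3(BJ)/def2-SVP. From B3LYP-D3(BJ)/def2-SVP to B3LYP-D3(BJ)/def2-TZVP this step's barrier goes from 9.6 kcal/mol to 10.8 kcal/mol: by +1.2 kcal/mol. Computed alike, 338 steps of its class show a median move of +1.7 kcal/mol; between +1.2 kcal/mol and +2.8 kcal/mol fall eight of ten moves: this step lies at the lower edge of that span. The B3LYP-D3(BJ)/def2-TZVP barrier of a next step computed alike is estimated from its B3LYP-D3(BJ)/def2-SVP barrier by adding the class's median, and 1.1 kcal/mol is the allowance: no fewer than eight of ten counted steps lay within the allowance. The bare distance between this step's two barriers is 1.2 kcal/mol; the sum with the median, 11.3 kcal/mol, is 0.5 kcal/mol off, within the allowance. This step is one of the 338 steps counted.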